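In `O=[C:3]1[CH:5]=[C:2](c2ccco2)[C@@H:4]1Cl>>O=[C:3]=[CH:5]/[C:2](c1ccco1)=[CH:4]\Cl` C3-C4 is the one bond to be broken. No bond has to be made between atoms that are unbonded in the reactant.

As drawn, from left to right, this step is an electrocyclic ring opening of a cyclobutenone to a vinylketene.

What is the reactant? It is a four-membered carbocycle, and its ring atoms run C3, C5, C2, C4 and back to C3. C3 is a ketone carbon, with its oxygen doubly bonded outside the ring. C5 carries one hydrogen and is doubly bonded to C2.

What sits on the other ring atoms? C2 bears a furan ring, attached through the furan carbon next to the furan oxygen. The atoms of that furan ring carry no labels, and none of its bonds stands among those that change. C4 carries one hydrogen and one chlorine. Its other two neighbours are C3 and C2, which makes C4 the one stereocentre of the reactant, drawn with a defined configuration.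

Which bond is lost? C3-C4 breaks. This is the ring bond between the ketone carbon and the carbon that bears chlorine. With it the four-membered ring is gone, and the carbon skeleton of the product is an open chain with the furan ring as its branch.

What becomes of the other three ring bonds? C3-C5 rises to a double bond. C2-C4 rises to a double bond. C5-C2 drops to a single bond.

What is new in the product? The oxygen, C3 and C5 now form a ketene unit, a row of atoms joined by two double bonds. C4 is now an alkene carbon, bearing its hydrogen and chlorine, and it is a stereocentre no longer.

In this class one molecule passes through the saddle point; level, geometries and harmonic frequencies: B3LYP-D3(BJ)/def2-SVP; an ideal gas, 298.15 K, 1 atm; barriers count from the minimum at the reactant end of the path.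

A Gibbs free energy of activation adds to the electronic barrier the changes in zero-point energy, thermal enthalpy and, times minus the temperature, entropy.

31.4 kcal/mol in electronic energy, 29.7 kcal/mol in free energy: a correction of -1.7 kcal/mol.

96 reactions of the class are counted: their median correction is -1.4 kcal/mol, and four of five run from -2.0 kcal/mol to -1.0 kcal/mol; here it lies inside that range.

Among these reactions a correction of -1.4 kcal/mol brought the electronic barrier to the one in free energy, within a margin of 0.6 kcal/mol, in at least four cases in five.

31.4 kcal/mol less 1.4 kcal/mol leaves 30.0 kcal/mol; computed: 29.7 kcal/mol; the gap, 0.3 kcal/mol, lies inside the margin.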